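How much energy stands between this radical and its closed ring? The step as drawn is `Fc1c(Cl)cc(C(N(c2[c:6]c(on2)C(C)C)C[CH:4]=[CH2:8])=O)cc1>>[c:6]12c(noc1C(C)C)N(C(=O)c1cc(Cl)c(F)cc1)C[C@@H:4]2[CH2:8]`. In kind, the step is a five-membered ring closure by an aryl radical on an allyl group.

Begin with the structures. C6 is the ring carbon that bears the unpaired electron, in a five-membered ring that also holds oxygen and nitrogen. One neighbour of C6 carries the isopropyl group, and the other carries the amide nitrogen. That nitrogen holds the benzoyl group, with its chlorine and fluorine, and the allyl group, whose alkene carbons are C4 and C8. One new bond is needed, C4-C6, and nothing has to break. C8-C4 turns into a single bond, and in the product the unpaired electron sits on C8. The new ring runs through C6, C4, the methylene carbon, the amide nitrogen and the ring carbon next to C6.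

Two things have to be known about the transition state. How close do C6 and C4 stand there? Has the alkene bond stretched? The optimised structure has a C4-C6 distance of 2.27 Å in the transition structure and C8-C4 measuring 1.35 Å in the transition structure. As a yardstick, the drawn alkene shows C8-C4 measuring 1.33 Å at the path's reactant end. The closed ring has C4-C6 of length 1.51 Å in the path's last minimum and C8-C4 measuring 1.48 Å in the path's last minimum.

What remains is the price of the step: how high is the climb, and where does the step finish? Both geometries and energies were produced by OrbMol v2 (a neural network potential). For the energies, the zero is the path's first minimum, in gas-phase electronic energy. Closing the ring comes with a barrier of 1.9 kcal/mol. The ring-closed radical comes out with a -34.7 kcal/mol reaction energy, between the two end minima. The path began from a single initial conformer. The potential aims to copy ωB97M-V/def2-TZVPD.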